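Read from `C[Si](C)(C)C[CH2:4][C:7](=O)[CH:2]=[N+:1]=[N-:6]>>C[Si](C)(C)C[CH2:4][CH:2]=[C:7]=O.[N:1]#[N:6]`, one bond has to be made and two broken: C4-C2 forms, C4-C7 breaks and C2-N1 breaks. In the same step C7-C2 rises to a double bond, and C7 ends with two double bonds, one to C2 and one to its oxygen. C4 thus moves from C7 to C2, taking with it the chain that carries the silicon, while N1 and N6 leave as `N#N`.

As drawn, from left to right, this step is a Wolff rearrangement.

How high is the saddle point that carries these changes, and which of the several numbers called its barrier is being quoted? What becomes of that number when the kind of energy changes, when the method changes on fixed geometries, and when a continuum surrounds the molecule?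

For the energies, what follows is electronic energy at ωB97M-V/def2-TZVP on geometries from B3LYP-D3(BJ)/def2-SVP in the gas phase wherever nothing else is named, with each barrier counted from the reactant at its lowest located minimum.

The account starts from the bare electronic energy. In the calculation, the step carries a 32.4 kcal/mol barrier in electronic energy above the reactant at its lowest located minimum at ωB97M-V/def2-TZVP//B3LYP-D3(BJ)/def2-SVP in the gas phase.

The next kind of energy takes in the motion that vibrations retain at rest. The same saddle point then carries a 28.2 kcal/mol barrier in electronic energy with zero-point energy above the reactant at its lowest located minimum at ωB97M-V/def2-TZVP//B3LYP-D3(BJ)/def2-SVP in the gas phase.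

The enthalpy of activation is the enthalpy of the saddle point minus that of the reactant, with thermal motion and the pressure-volume term included. For this step the corresponding entry is a 29.3 kcal/mol barrier in enthalpy above the reactant at its lowest located minimum at ωB97M-V/def2-TZVP//B3LYP-D3(BJ)/def2-SVP in the gas phase.

Free energy comes next, with every vibration treated as harmonic. Here the step has a 25.7 kcal/mol barrier in free energy (harmonic, 1 atm) above the reactant at its lowest located minimum at ωB97M-V/def2-TZVP//B3LYP-D3(BJ)/def2-SVP in the gas phase.

The low modes can be handled differently. So handled, the step has a 26.7 kcal/mol barrier in free energy (low modes after Grimme, 1 atm) above the reactant at its lowest located minimum at ωB97M-V/def2-TZVP//B3LYP-D3(BJ)/def2-SVP in the gas phase.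

The standard state is the last choice of this kind, and it applies to both treatments of the vibrations. The harmonic treatment then gives a 25.7 kcal/mol barrier in free energy (harmonic, 1 M) above the reactant at its lowest located minimum at ωB97M-V/def2-TZVP//B3LYP-D3(BJ)/def2-SVP in the gas phase. The treatment of the low modes gives a 26.7 kcal/mol barrier in free energy (low modes after Grimme, 1 M) above the reactant at its lowest located minimum at ωB97M-V/def2-TZVP//B3LYP-D3(BJ)/def2-SVP in the gas phase.

Now the geometries stay fixed and only the electronic method is exchanged. With the saddle point and the minima on both sides kept as optimised at B3LYP-D3(BJ)/def2-SVP, the barrier in electronic energy above the reactant at its lowest located minimum in the gas phase comes to 44.4 kcal/mol at B3LYP-D3(BJ)/def2-SVP, 38.7 kcal/mol at B3LYP/6-31G(d), 37.4 kcal/mol at ωB97X-D/def2-TZVP and 32.4 kcal/mol at ωB97M-V/def2-TZVP.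

Each of these results can also be read as a shift. Set against B3LYP-D3(BJ)/def2-SVP, B3LYP/6-31G(d)//B3LYP-D3(BJ)/def2-SVP lowers the barrier, counted from the reactant at its lowest located minimum, by 5.7 kcal/mol, both in electronic energy in the gas phase. Set against B3LYP-D3(BJ)/def2-SVP, ωB97X-D/def2-TZVP//B3LYP-D3(BJ)/def2-SVP lowers the barrier, counted from the reactant at its lowest located minimum, by 7.0 kcal/mol, both in electronic energy in the gas phase.

What does a surrounding continuum do to the saddle point? For the polar medium, going from the gas phase to a conductor-like polarizable continuum model of acetonitrile at B3LYP-D3(BJ)/def2-SVP, in electronic energy, lowers the barrier, counted from the reactant at its lowest located minimum, by 1.3 kcal/mol, while going from the gas phase to the SMD (solvation model based on density) continuum model of acetonitrile at B3LYP-D3(BJ)/def2-SVP, in electronic energy, moves the barrier, counted from the reactant at its lowest located minimum, by 0.3 kcal/mol, which counts as about the same. For the second medium, going from the gas phase to a conductor-like polarizable continuum model of toluene at B3LYP-D3(BJ)/def2-SVP, in electronic energy, moves the barrier, counted from the reactant at its lowest located minimum, by 0.7 kcal/mol, which counts as about the same, while going from the gas phase to the SMD (solvation model based on density) continuum model of toluene at B3LYP-D3(BJ)/def2-SVP, in electronic energy, moves the barrier, counted from the reactant at its lowest located minimum, by 0.5 kcal/mol, which counts as about the same.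

The step leads to `C[Si](C)(C)CCC=C=O` and `N#N`. The path closes with a reaction energy in electronic energy between the minima at the two ends of the path at B3LYP-D3(BJ)/def2-SVP in the gas phase that comes to -22.7 kcal/mol, and with a reaction energy in electronic energy between the minima at the two ends of the path at ωB97M-V/def2-TZVP//B3LYP-D3(BJ)/def2-SVP in the gas phase that comes to -33.2 kcal/mol.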